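Anyone looking at this step ahead of a calculation has the drawn structures, the list of bonds that change and the level to be used, and that is all: no energy, no distance, no view of the saddle point. The reaction on the page is `CCC[C@:5]1(C)[CH2:2][O:8][C:4]1=O>>CCC[C:5](C)=[C:4]=O.[CH2:2]=[O:8]`.

Take the left side as a chemist would. It holds a four-membered ring. Its atoms are C5, C2, O8 and C4. C4 carries the carbonyl oxygen and is bonded to the ring oxygen O8, so the ring is a lactone. C5 is a quaternary carbon with a propyl group and a methyl group, and C2 is the methylene of the ring. On the right side the ring is gone. C5-C2 breaks and O8-C4 breaks. C5-C4 rises to a double bond in the ketene, and C2-O8 rises to a double bond in the small carbonyl fragment.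

As drawn, from left to right, this step is a [2+2] cycloreversion of a beta-lactone to a ketene and a carbonyl compound.

The forecaster reasoned that the ring would split across both bonds in one event. It thought that the ring oxygen O8 would be a good donor toward C4. The forecaster concluded that the carbon-oxygen contact should therefore hold on while the carbon-carbon contact gave way. C5-C2 was expected to be far along toward rupture at the transition state. O8-C4 should stay only moderately stretched and keep a good deal of bonding character. The forecaster thought the propyl and methyl groups on C5 would help by supporting the radical or carbanion character growing there, a premise that is right for a radical but mistaken for a carbanion, which alkyl groups usually destabilise. The forecaster judged the ketene and the carbonyl fragment to be high-energy products. It concluded that the step should be endothermic and that such a fragmentation should bring the transition state late on the path, with both bonds long. The forecaster expected a barrier in the range of thermal fragmentations of small ring esters into ketenes, and it guessed one figure for that barrier and one length for each breaking bond.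

Now for the energies: barriers are counted from the reactant at its lowest located minimum; unless something else is named they are given in free energy (low modes after Grimme, 1 atm), in the gas phase, at ωB97X-D/def2-TZVP//B3LYP-D3(BJ)/def2-SVP. The computed climb to the saddle point is a 61.3 kcal/mol barrier in free energy (low modes after Grimme, 1 atm) above the reactant at its lowest located minimum at ωB97X-D/def2-TZVP//B3LYP-D3(BJ)/def2-SVP in the gas phase. The blind forecast of 47.0 kcal/mol for the barrier in free energy (low modes after Grimme, 1 atm) above the reactant at its lowest located minimum at ωB97X-D/def2-TZVP//B3LYP-D3(BJ)/def2-SVP in the gas phase came out 14.3 kcal/mol too low. The whole step carries a 21.6 kcal/mol reaction energy in free energy (low modes after Grimme, 1 atm) between the separate, relaxed molecules of the two sides at ωB97X-D/def2-TZVP//B3LYP-D3(BJ)/def2-SVP in the gas phase. The path runs in one stage.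

Next comes the ring itself, starting with the bond between the two carbons. The path takes this bond through a C5-C2 distance of 1.55 Å at the reactant end of the path and a C5-C2 distance of 2.16 Å at the transition state. The forecast of 2.25 Å for C5-C2 came out 0.09 Å too long, which counts as a hit. For the ring carbon-oxygen bond the optimised structures have an O8-C4 distance of 1.37 Å at the reactant end of the path and an O8-C4 distance of 1.99 Å at the transition state. The forecast of 1.85 Å for O8-C4 came out 0.14 Å too short, which counts as a hit.

Bond orders are the other way to read the ring. By bond order is meant the Wiberg bond order in the IAO basis, by charge the IAO charge, at B3LYP-D3(BJ)/def2-SVP. For the two bonds that break, the saddle point shows C5-C2 with a bond order of 0.36 at the transition state and O8-C4 with a bond order of 0.29. The other pair comes in with C5-C4 with a bond order of 1.32 and C2-O8 with a bond order of 1.43. Put as progress, C5-C2 stands at 65% of its change in bond order, and O8-C4 stands at 73% of its change in bond order. By this measure, the guess that O8-C4 would hold on while C5-C2 gave way missed: O8-C4 is the further broken. The two breaking bonds have made 69% of their change in bond order on average. As for the position on the path, the blind forecast that the transition state would be late holds: the saddle point is late.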